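Exam question: for the step `c1nccn1[C:5](=[CH2:7])c1c(cccc1)N(C(C(F)(F)F)=O)Cc1ccc(Cl)cc1.C[C:1](C)C>>C[C:1]([CH2:7][C:5](n1cncc1)c1ccccc1N(Cc1ccc(cc1)Cl)C(C(F)(F)F)=O)(C)C`, what are the bond lengths at the saddle point, and how high does the barrier lie?

C5 carries an imidazole ring, bound through a ring nitrogen, and an aryl ring. The ring carbon next to the one bonded to C5 bears the amide nitrogen, which in turn carries a trifluoroacetyl group and a chlorobenzyl group. C7 is a methylene carbon with two hydrogens and nothing else beside C5. C1 is the radical carbon of the tert-butyl radical and bears three methyl groups.

In kind, the step is an addition of a carbon radical at the unsubstituted end of a vinyl arene.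

One bond forms, C7-C1, and C7-C5 becomes a single bond. In the product as drawn, the radical centre is C5. How long is C7-C1 at the saddle point, and how far has C7-C5 changed there?

The double bond of the substrate gives one reference, C7-C5 at 1.33 Å in the path's first minimum. Between the two partners the calculation finds a C7-C1 length of 2.32 Å at the transition state, and inside the substrate C7-C5 at 1.35 Å in the transition state. The product gives the other reference, C7-C1 at 1.56 Å at the product end and C7-C5 at 1.49 Å at the end of the path.

How high is the barrier? For the energies, numbers mean gas-phase free energy (298 K, 1 atm, low modes after Grimme), measured from the two partners' complex. The neural network potential OrbMol v2 produced energies and geometries. This addition has a 5.9 kcal/mol barrier. Only one starting arrangement and conformer of the partners was followed.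

Where does the step finish? The two partners, now joined, come out with a reaction energy that comes to -21.9 kcal/mol from one end of the path to the other. The potential aims to copy ωB97M-V/def2-TZVPD.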